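Look at this reaction with me: `[N:2](=[CH:9]\c1c(-n2cccc2)ccs1)/c1ccc(cc1)F.C1CCC[CH:4]=[C:11]1[N:3]1[C@H]([C:6]([OH:8])=O)CCC1>>[N+:3]1(/CCC[C@H]1[C:6]([O-:8])=O)=[C:11]1/[C@H:4]([C@@H:9](c2sccc2-n2cccc2)[NH:2]c2ccc(F)cc2)CCCC1`. The forecaster thought that C4 should attack C9 and that H8 should pass from O8 to N2 in one concerted event. The change drawn is an addition of a proline enamine to an imine.

What can you read off the drawing yourself? In the reactants, N2 is double-bonded to C9 and carries the fluorophenyl ring. The cyclohexanone proline enamine has a double bond between C11 and C4, and H8 sits on O8. In the product, C9-C4 and N2-H8 are bonds and H8-O8 is gone. N3 carries a positive charge and O8 a negative one. Between the two drawings, C11-C4 falls to a single bond, N3-C11 turns into a double bond and N2-C9 drops to a single bond.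

How would you reason from here? The forecaster reasoned that the charges of an iminium carboxylate pair would find no stabilising surroundings in the gas phase, and it reasoned that the proton would have to move along with the new carbon-carbon bond. It judged N2 to be only moderately basic because the fluorophenyl group would delocalise its lone pair. It expected N2 to become a much stronger base as C9 turned tetrahedral. The forecaster concluded that the proton should be stretched away from O8 and short of sitting on N2.

And the carbon-carbon distance? The forecaster thought that the conjugation of both partners would argue against a very short contact, and it thought that the proton's demands would pull the partners together.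

What of the barrier? The forecaster assumed that the step would carry a real intrinsic cost. It expected the attraction between the two large partners to offset much of that cost, and it concluded that the barrier should stay positive.

Now to the calculation. The origin of the structures and energies is a neural network potential named OrbMol v2. Barriers count from the separated molecules, as gas-phase electronic energy.

How high is the climb? The step costs a barrier of 4.4 kcal/mol, and the blind forecast of 5.0 kcal/mol for the barrier turned out 0.6 kcal/mol too high. For the whole step you get a reaction energy of -15.3 kcal/mol, between the separate, relaxed molecules of the two sides. The barrier rests on one initial conformer.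

Now look at the bonds. The bond orders are of Wiberg's kind, by GFN2-xTB.

Take the new carbon-carbon bond. The transition state has a C9-C4 distance of 2.33 Å at the saddle. The guess of 2.05 Å for C9-C4 lay 0.28 Å too short. Beside it stands C9-C4 measuring 1.58 Å at the product end of the path.

What do the bond orders say of the saddle point? You read a bond order of 0.25 for C9-C4 in the transition state, next to a bond order of 1.43 for C11-C4 and a bond order of 1.32 for N3-C11. The imine and the acid carry a bond order of 1.38 for N2-C9 and a bond order of 1.39 for O8-C6.

Now the proton, on its nitrogen side. The transition state has N2-H8 at 1.08 Å in the transition state, with a bond order of 0.73 for N2-H8. Beside that stands N2-H8 measuring 1.02 Å at the product end of the path.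

And on the oxygen side? The saddle point shows a bond order of 0.15 for H8-O8 at the saddle. The reactant picture has H8-O8 measuring 0.98 Å at the reactant end, and the saddle point has H8-O8 of length 1.50 Å at the saddle point. The guess of 1.20 Å for H8-O8 lay 0.30 Å too short. The potential approximates ωB97M-V/def2-TZVPD. A fit to DFT on similar steps lowered the energy of the saddle point by three tenths of a kcal/mol. Zero-point energy is missing from the electronic energies, while a hydrogen moves in this step.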